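In `C/[N:8]=[N+:4](\C)[N-:6]C(=O)C(F)F.[CH:9]#[CH:3]>>C[N:8]1[N:4](C)[N:6](C(=O)C(F)F)[CH:3]=[CH:9]1`, the bonds to be made are N8-C9 and N6-C3. No bond is broken outright as drawn: N8-N4 drops to a single bond and C9-C3 drops to a double bond. As drawn, from left to right, this step is a 1,3-dipolar cycloaddition of an azimine to an alkyne.

The azimine is an open chain of three nitrogen atoms, N8, N4 and N6, with a double bond joining N8 to N4 and a single bond joining N4 to N6. Formal charges stand on two of these atoms: N4 carries the positive charge and N6 the negative one. Each nitrogen of the chain bears one substituent. N8 and N4 each hold a methyl group, and N6 holds a difluoroacetyl group, attached through its carbonyl carbon; the carbon next to that carbonyl bears two fluorine atoms and one hydrogen. The alkyne is ethyne, with a triple bond between C9 and C3 and one hydrogen on each of these carbons. The two ends of the nitrogen chain are the atoms that meet the alkyne: N8 pairs with C9, and N6 pairs with C3. The central atom, N4, takes no new bond. At the saddle point the reacting atoms form a ring of five atoms.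

The product has a new ring closed through N8, N4, N6, C3 and C9, and it carries no formal charges. N8 now bears C9 in addition to its methyl group, N6 bears C3 in addition to its difluoroacetyl group, and each of the two ring carbons keeps its hydrogen.

Gas phase, electronic energies, barriers from the separated molecules; the geometries come from B3LYP-D3(BJ)/def2-SVP. At B3LYP/def2-SVP this step's barrier is 12.8 kcal/mol, at B3LYP-D3(BJ)/def2-SVP 6.0 kcal/mol: a move by -6.8 kcal/mol. That move has a median of -8.8 kcal/mol in its class (255 steps computed alike) and runs from -10.2 kcal/mol to -7.4 kcal/mol in eight of ten: this step lies over the upper end of that span. Add the class's median to a barrier at B3LYP/def2-SVP: in eight of ten or more of these steps the sum lay within 1.4 kcal/mol of the barrier at B3LYP-D3(BJ)/def2-SVP; on a next step of the class allow for as much. Tried on this step: 4.0 kcal/mol expected, 6.0 kcal/mol found at B3LYP-D3(BJ)/def2-SVP: off by 2.0 kcal/mol, outside the allowance.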